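I start with what is drawn in `CC(C)(C)[C:1](=[CH2:3])/[CH:6]=[CH:7]\[CH3:4]`. C1 carries a tert-butyl group and the methylene end C3. C1 is joined to C6, C6 to C7, and C7 bears the methyl carbon C4, cis across the double bond. H4 sits on C4.

Now the bookkeeping. H4-C4 breaks. H4-C3 forms. C1-C3 drops to a single bond. C6-C1 rises to a double bond. C7-C6 drops to a single bond. C4-C7 rises to a double bond. That leaves me with `CC(C)(C)/[C:1]([CH3:3])=[CH:6]/[CH:7]=[CH2:4]`: a hydrogen has moved from one end of the diene to the other.

How high is the climb? The forecaster reasoned that the chain would have to fold from an extended form into a compact one, and that this cost would count toward the barrier. It reasoned that a hydrogen shared between two distant carbons should make such a shift intrinsically costly. It thought that the tert-butyl group would press on the cis methyl group, and that this should bring the barrier down slightly.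

What of the energy balance? The forecaster judged that the gain of a trisubstituted double bond would roughly offset the loss of substitution at the terminal end. Relief of the contact between methyl and tert-butyl was expected to give a small push toward the product.

I need a convention before any energy: what follows is electronic energy at ωB97M-V/def2-TZVP on geometries from B3LYP-D3(BJ)/def2-SVP in the gas phase wherever nothing else is named, with each barrier counted from the reactant at its lowest located minimum.

For the saddle point I get a barrier of 38.3 kcal/mol in electronic energy above the reactant at its lowest located minimum at ωB97M-V/def2-TZVP//B3LYP-D3(BJ)/def2-SVP in the gas phase. On the height of the climb, the blind forecast of 35.0 kcal/mol for the barrier in electronic energy above the reactant at its lowest located minimum at ωB97M-V/def2-TZVP//B3LYP-D3(BJ)/def2-SVP in the gas phase was 3.3 kcal/mol too low.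

Which starting point do I count from? Taking the path's own end, the calculation has a barrier of 38.3 kcal/mol in electronic energy above the minimum at the reactant end of the path at ωB97M-V/def2-TZVP//B3LYP-D3(BJ)/def2-SVP in the gas phase.

The balance of the two sides comes out as a -1.5 kcal/mol reaction energy in electronic energy between the separate, relaxed molecules of the two sides at ωB97M-V/def2-TZVP//B3LYP-D3(BJ)/def2-SVP in the gas phase. The blind forecast of -3.0 kcal/mol for the reaction energy in electronic energy between the separate, relaxed molecules of the two sides at ωB97M-V/def2-TZVP//B3LYP-D3(BJ)/def2-SVP in the gas phase was 1.5 kcal/mol too low, which counts as a hit.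

Now I keep the geometries and change the level. On the geometries optimised at B3LYP-D3(BJ)/def2-SVP, the saddle point's and those of the minima on both sides, the barrier in electronic energy above the reactant at its lowest located minimum in the gas phase comes to 33.9 kcal/mol at B3LYP-D3(BJ)/def2-SVP, 35.4 kcal/mol at B3LYP-D3(BJ)/def2-TZVP, 33.1 kcal/mol at PBE0-D3(BJ)/def2-TZVP, 36.4 kcal/mol at ωB97X-D/def2-SVP and 38.3 kcal/mol at ωB97M-V/def2-TZVP. I take the shifts one at a time. First the basis: going from B3LYP-D3(BJ)/def2-SVP to B3LYP-D3(BJ)/def2-TZVP//B3LYP-D3(BJ)/def2-SVP, in electronic energy in the gas phase, raises the barrier, counted from the reactant at its lowest located minimum, by 1.5 kcal/mol. Next functional: going from B3LYP-D3(BJ)/def2-SVP to PBE0-D3(BJ)/def2-TZVP//B3LYP-D3(BJ)/def2-SVP, in electronic energy in the gas phase, moves the barrier, counted from the reactant at its lowest located minimum, by 0.8 kcal/mol, which counts as about the same. And then: going from B3LYP-D3(BJ)/def2-SVP to ωB97X-D/def2-SVP//B3LYP-D3(BJ)/def2-SVP, in electronic energy in the gas phase, raises the barrier, counted from the reactant at its lowest located minimum, by 2.5 kcal/mol.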